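`C[Si](C)(C)O[C:7]1=[CH:4][CH:1]=[CH:8][CH2:3][S:10](=O)(=O)[CH2:6]1`

The bonds C3-S10 and C6-S10 have to break in `C[Si](C)(C)O[C:7]1=[CH:4][CH:1]=[CH:8][CH2:3][S:10](=O)(=O)[CH2:6]1>>C[Si](C)(C)O[C:7](/[CH:4]=[CH:1]\[CH:8]=[CH2:3])=[CH2:6].O=[S:10]=O`: how high is the barrier of this step, and what margin belongs to an estimate for a further step of its class?

The step drawn here, read from left to right, is a cheletropic loss of sulfur dioxide from a 2,7-dihydrothiepine 1,1-dioxide to a hexa-1,3,5-triene whose middle double bond is cis along the chain.

The reactant is a seven-membered ring of one sulfur and six carbons. S10 carries two oxygens, each doubly bonded, and stands between the methylene carbons C3 and C6. From C3 the ring runs through C8, C1, C4 and C7 to C6. C8 and C1 share one ring double bond, C4 and C7 share the other, and C1-C4 joins the two as a single bond. C8, C1 and C4 each bear one hydrogen; C7 bears the trimethylsilyloxy group through its oxygen. With C3-S10 and C6-S10 broken, S10 departs with its two oxygens as sulfur dioxide. The open carbon chain is new: C3-C8, C1-C4 and C7-C6 each rise to a double bond, C8-C1 and C4-C7 each drop to a single bond, and C3 and C6 stand as terminal methylene carbons.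

The two barriers are taken from the reactant at its lowest located minimum; one level serves throughout, B3LYP-D3(BJ)/def2-SVP in the gas phase, for geometries and harmonic frequencies too; in this class one molecule passes through the saddle point. Vibrations keep half a quantum each even at absolute zero: the zero-point energy; its change on the way to the saddle point goes into the barrier. A correction of -2.1 kcal/mol leads from this step's barrier of 17.3 kcal/mol in electronic energy to 15.2 kcal/mol with zero-point energy. Over 109 counted steps of the class: a median correction of -2.7 kcal/mol, -3.0 kcal/mol to -2.5 kcal/mol for four in five; this step's correction lies over that range. An estimate for a further step of the class: its electronic barrier with 2.7 kcal/mol taken off, give or take 0.3 kcal/mol; at least four counted steps in five bear that out. What the median correction gives here, 14.6 kcal/mol, misses the computed 15.2 kcal/mol by 0.6 kcal/mol: outside the margin. This step's electronic barrier is better taken from ωB97M-V/def2-TZVP, which on the same geometries gives 33.8 kcal/mol.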